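`C[c:8]1[n:6][n:2][n:4](-c2ccccc2)[n:3]1`

C8-N6 and N4-N2 break, C8-N3 rises to a triple bond, and N2-N6 rises to a triple bond. The whole change, with labels on the reacting atoms, is `C[c:8]1[n:6][n:2][n:4](-c2ccccc2)[n:3]1>>C[C:8]#[N+:3][N-:4]c1ccccc1.[N:6]#[N:2]`. Two bonds break, then, and the other two changes lie in bonds that the reactant already has, so each of the four links atoms that are neighbours in the ring. The reactant, `Cc1nnn(-c2ccccc2)n1`, is a tetrazole: a five-membered ring of one carbon atom and four nitrogen atoms. With its labels it reads `C[c:8]1[n:6][n:2][n:4](-c2ccccc2)[n:3]1`. Reading round the ring from the carbon atom, the order is C8, N6, N2, N4, N3, and N3 is bonded back to C8. Two ring atoms carry a substituent. C8 carries a methyl group, and N4 carries a phenyl group. N6, N2 and N3 carry none. C8 and N4 are therefore separated on one side by N3 alone and on the other side by the adjacent pair N6 and N2. That pair leaves the ring as `N#N`, dinitrogen, a molecule that contains neither of the two groups. The other product, `C[C:8]#[N+:3][N-:4]c1ccccc1`, is a nitrile imine, an open chain of C8, N3 and N4 with N3 in the middle. The methyl group stays on C8 at one end of this chain, and the phenyl group stays on N4 at the other end. As drawn, N3 bears a formal positive charge and N4 a formal negative charge, whereas the reactant is drawn with no formal charges. The five-membered ring is gone from both products, and the only ring left is that of the phenyl group. One molecule thus gives two.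

This reaction's class has a card, which rests on 39 reactions of our own computing; each is, as drawn, a loss of dinitrogen from a 2,5-disubstituted tetrazole to a nitrile imine, and has a path that joins its two ends; all of them have an acceptor group, an alkyl group or a substituted alkyl group as their varied group. Energies are electronic energies at ωB97M-V/def2-TZVP//B3LYP-D3(BJ)/def2-SVP in the gas phase; a barrier counts from the minimum at the reactant end of the path. Eight of ten barriers of the card lie between 45.7 kcal/mol and 52.9 kcal/mol; the median is 51.5 kcal/mol. Tried on its own members, each left out in turn, the median of the others misses the calculated barrier by 2.3 kcal/mol on the mean; 79% of these estimates lie within two kcal/mol. Left out in its turn, this reaction is given 51.5 kcal/mol. Computed for this reaction itself, the barrier is 46.9 kcal/mol. Against the card's middle eight tenths this barrier lies inside the span. The estimate came out 4.6 kcal/mol too high, a miss larger than the card's mean error of 2.3 kcal/mol. At the saddle point, for C8-N6 eight of ten of the card's reactions have 1.78 Å to 1.83 Å, the card estimates 1.81 Å, and the calculation gives 1.78 Å; for N4-N2 eight of ten of the card's reactions have 2.13 Å to 2.26 Å, the card estimates 2.16 Å, and the calculation gives 2.19 Å. By how far its bonds have changed, this is a late transition state.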